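`C[C@H:3]1[C:8](=[O:1])[CH2:5][CH:7]=[C:4]1Br`

Two bonds have to be broken, C3-C8 and C5-C8, in this step: `C[C@H:3]1[C:8](=[O:1])[CH2:5][CH:7]=[C:4]1Br>>C/[CH:3]=[C:4](/Br)[CH:7]=[CH2:5].[C-:8]#[O+:1]`. The step drawn here, read from left to right, is a cheletropic loss of carbon monoxide from a cyclic ketone to a diene. The starting ketone, `C[C@H:3]1[C:8](=[O:1])[CH2:5][CH:7]=[C:4]1Br`, is a five-membered ring. C8 is its carbonyl carbon, double-bonded to O1 and joined in the ring to C3 and C5. C3 carries a methyl group and one hydrogen and is a drawn stereocentre; C5 is a methylene carbon; C7 carries one hydrogen; C4 carries the bromine and is double-bonded to C7. Two molecules stand on the product side. One is the open-chain diene `[CH2:5]=[CH:7]/[C:4](Br)=[CH:3]\C`, in which C3-C4 rises to a double bond, C7-C5 rises to a double bond and C4-C7 drops to a single bond. Across C3-C4 the methyl group and the bromine are drawn trans. The other is carbon monoxide, `[C-:8]#[O+:1]`, made up of C8 and O1, drawn with a triple bond, a formal minus charge on C8 and a formal plus charge on O1. The energies are electronic, in the gas phase; one set of geometries, optimised at B3LYP-D3(BJ)/def2-SVP, serves both levels; reaction energies are differences between the separate, relaxed molecules of the two sides. This step's reaction energy is 29.2 kcal/mol at B3LYP-D3(BJ)/def2-SVP and 22.7 kcal/mol at B3LYP-D3(BJ)/def2-TZVP, a shift of -6.5 kcal/mol. Over 454 counted steps of this class, shifts run from -6.9 kcal/mol to -5.6 kcal/mol in eight cases of ten, with a median of -6.3 kcal/mol; among those counted, this step lies inside that span. Given a further step of the class, its reaction energy at B3LYP-D3(BJ)/def2-SVP less 6.3 kcal/mol stands for the one at B3LYP-D3(BJ)/def2-TZVP, usually to within 0.7 kcal/mol, that span's farthest reach from its median; the margin is on the shift between the two levels alone, not on how accurate either level is. For this step the rule yields 29.2 kcal/mol less 6.3 kcal/mol, that is 22.9 kcal/mol; at B3LYP-D3(BJ)/def2-TZVP the calculation gives 22.7 kcal/mol, a gap of 0.2 kcal/mol, inside the margin.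

How often such an estimate holds was counted on some computed cases of the class; for further cases it may hold less often.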